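`C[SiH2:6][CH2:3][C@H:5](c1cccc(C#N)c1)[F:7]`

What do the structures put on the reacting atoms? C5 bears F7, one hydrogen and an aryl ring with a cyano group in the meta position. Its neighbour C3 is a methylene carbon joined to Si6, and Si6 carries a methyl group and two hydrogens. The reaction as drawn is `C[SiH2:6][CH2:3][C@H:5](c1cccc(C#N)c1)[F:7]>>C[SiH2:6][F:7].N#Cc1cccc([CH:5]=[CH2:3])c1`. As drawn, from left to right, this step is a four-centre beta-elimination of a 2-substituted ethylsilane. Si6-F7 forms, Si6-C3 breaks, C5-F7 breaks, and C3-C5 rises to a double bond.

From these structures alone, what could be guessed? The forecaster reasoned that the aryl ring would delocalise positive charge on C5 as C5-F7 stretched. The forecaster thought the meta cyano group would weaken that help without removing it. It reasoned that silicon would readily accept a fifth contact once fluorine came near. The forecaster expected C5-F7 to change before Si6-F7. The forecaster pictured two stages: carbon-fluorine heterolysis with ion-pair character would come first, and the second stage would bring the bond from fluorine to silicon and the loss of Si6-C3. The single transition state should sit in the middle of the coordinate. The forecaster judged that the aryl ring and the strength of the forming silicon-fluorine bond would lower the barrier from what an unactivated alkyl case would demand.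

Now the calculation. Unless something else is named, an energy here is an electronic energy at B3LYP-D3(BJ)/def2-SVP in the gas phase and a barrier is counted from the minimum at the reactant end of the path. The bond orders are of Wiberg's kind, in the IAO basis.

Where do Si6, C3, C5 and F7 stand near the start of the stretch? Once 3% of the stretch of the path in which the bonds change lies behind, the electronic energy at B3LYP-D3(BJ)/def2-SVP in the gas phase has come to 6.9 kcal/mol above the minimum at the reactant end of the path; Si6-F7 measures 2.53 Å (bond order 0.05), Si6-C3 measures 1.91 Å (0.87), C5-F7 measures 1.43 Å (0.81).

Where does the transition state lie? The transition state lies at 54% of the stretch of the path in which the bonds change. The blind forecast that the transition state would be central holds: early or late is judged here by the bond orders: on average the three forming and breaking bonds have come 52% of their way at the transition state (early under 40%, late over 60%), which makes it central; the place on the way, in per cent of the stretch, is a second measure.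

And Si6-C3 beside C5-F7 at that saddle point? At the transition state, Si6-C3 is less advanced than C5-F7.

Do C5-F7 and Si6-F7 change one after the other? The blind forecast that C5-F7 would change before Si6-F7 along the path has the numbers leaning for it: the bond orders put C5-F7 ahead, though not by enough on every measure for a firm call.

Does the path break into stages? The forecast that the path would run in two stages does not hold: along the path the bonds change in one stage.

How high is the saddle point between C3, C5, Si6 and F7? The calculation finds a barrier of 31.8 kcal/mol at ωB97M-V/def2-TZVP//B3LYP-D3(BJ)/def2-SVP in the gas phase, in electronic energy, above the minimum at the reactant end of the path. The path itself has a barrier of 33.6 kcal/mol at B3LYP-D3(BJ)/def2-SVP in the gas phase, in electronic energy, above the minimum at the reactant end of the path. The blind forecast of 33.0 kcal/mol for the barrier in electronic energy above the minimum at the reactant end of the path at B3LYP-D3(BJ)/def2-SVP in the gas phase lies 0.6 kcal/mol under the calculated value and counts as a hit.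

What remains of C5-F7 and Si6-C3 on the far side of the saddle point? Once 74% of the stretch of the path in which the bonds change lies behind, the electronic energy at B3LYP-D3(BJ)/def2-SVP in the gas phase has come to 25.5 kcal/mol above the minimum at the reactant end of the path; Si6-F7 measures 1.75 Å (bond order 0.52), Si6-C3 measures 2.29 Å (0.28), C5-F7 measures 2.17 Å (0.07).

At 74% of that stretch the path is not yet at its end: the energy there lies 44.2 kcal/mol above the minimum at the product end of the path. The calculation gives a -18.7 kcal/mol reaction energy at B3LYP-D3(BJ)/def2-SVP in the gas phase, in electronic energy, between the minima at the two ends of the path.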